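`C=C[C:4]#[N+:8][O-:2].CO[C@@H](C)[CH:6]=[O:9]`

Take C4-O9 and O2-C6, the two bonds that have to be made, and find their atoms in the drawing: `C=C[C:4]#[N+:8][O-:2].CO[C@@H](C)[CH:6]=[O:9]>>C=C[C:4]1=[N:8][O:2][C@H:6]([C@H](C)OC)[O:9]1`. As drawn, from left to right, this step is a 1,3-dipolar cycloaddition of a nitrile oxide to a carbonyl group. What are you looking at on the left? The first molecule, `C=C[C:4]#[N+:8][O-:2]`, is the nitrile oxide. C4 is triple-bonded to N8 and carries a vinyl group; N8 bears the formal plus charge, and O2, single-bonded to N8, bears the formal minus charge. The second molecule, `CO[C@@H](C)[CH:6]=[O:9]`, is an aldehyde. Its carbonyl carbon is C6 and its carbonyl oxygen is O9; C6 holds a hydrogen and a carbon bearing a methoxy group, a methyl group and a hydrogen. And on the right? The product, `C=C[C:4]1=[N:8][O:2][C@H:6]([C@H](C)OC)[O:9]1`, is one neutral molecule with a five-membered ring made of C4, N8, O2, C6 and O9. What has to be broken? No bond is lost outright: O9-C6 drops to a single bond, and C4-N8, triple on the left, is drawn double in the ring. The formal charges on N8 and O2 are gone. What sits at C6 now? Two ring oxygens, the hydrogen and the side chain, and C6 is drawn as a stereocentre.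

All energies are electronic energies in the gas phase; one set of geometries, optimised at B3LYP-D3(BJ)/def2-SVP, serves both levels; a reaction energy is the difference between the separate, relaxed molecules of the two sides. For this step the calculation gives a reaction energy of -41.0 kcal/mol at M06-2X/def2-TZVP and of -43.1 kcal/mol at ωB97M-V/def2-TZVP, a shift of -2.1 kcal/mol. In this class, with 73 steps counted, the median shift is -2.1 kcal/mol and eight of ten fall between -2.7 kcal/mol and -1.2 kcal/mol; this step, one of those counted, lies inside that span. For a further step of this class, take 2.1 kcal/mol off the value at M06-2X/def2-TZVP, and the result estimates that step's reaction energy at ωB97M-V/def2-TZVP; 0.9 kcal/mol is the margin, as far as that span reaches from the median; what the margin covers is the shift's spread among the counted steps, not the error of either level. Worked on this step, -41.0 kcal/mol less 2.1 kcal/mol makes -43.1 kcal/mol: the value at ωB97M-V/def2-TZVP, to the tenth.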